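`C=C([CH:7]=[CH2:4])[C:5](N)([OH:8])[OH:2]`

Four bonds have to be made or broken in this step. C4-H2 forms and C7-O8 forms; O2-H2 breaks and C5-O8 breaks. In the reactant `C=C([CH:7]=[CH2:4])[C:5](N)([OH:8])[OH:2]` the carbon C5 carries an amino group and two hydroxyl groups, one through O2 and one through O8, and it is attached to the diene carbon that also bears the vinyl group made up of C7 and C4. In the product `C=C([CH:7]([OH:8])[CH3:4])[C:5](N)=[O:2]` the hydroxyl oxygen O8 stands on C7, the hydrogen H2 has become part of a methyl group at C4, and C5 is the carbon of a primary amide. As drawn, C5-O2 rises to a double bond and C7-C4 drops to a single bond. At the saddle point the reacting atoms form a ring of six atoms. The second methylene group of the diene is the same on both sides of the equation.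

The saddle point and the minima on both sides were optimised at B3LYP-D3(BJ)/def2-SVP, and every other level discussed below is a single point on those structures. Two questions are open. How high is the barrier for moving a hydroxyl group and a hydrogen atom in the same step? And how does that number differ among the levels applied to this saddle point?

A convention comes before the energies: unless something else is named, an energy here is an electronic energy at B3LYP-D3(BJ)/def2-SVP in the gas phase, and a barrier is counted from the minimum at the reactant end of the path. For the geometry's own level the calculation finds a barrier in electronic energy above the minimum at the reactant end of the path at B3LYP-D3(BJ)/def2-SVP in the gas phase that comes to 53.6 kcal/mol. The accompanying energy balance is a -27.0 kcal/mol reaction energy in electronic energy between the minima at the two ends of the path at B3LYP-D3(BJ)/def2-SVP in the gas phase.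

The level nearest in name is taken up next, and it yields a barrier in electronic energy above the minimum at the reactant end of the path at B3LYP/def2-SVP//B3LYP-D3(BJ)/def2-SVP in the gas phase that comes to 54.9 kcal/mol. As for the shift, going from B3LYP-D3(BJ)/def2-SVP to B3LYP/def2-SVP//B3LYP-D3(BJ)/def2-SVP, in electronic energy in the gas phase, raises the barrier, counted from the minimum at the reactant end of the path, by 1.3 kcal/mol. Between the end points this calculation has a -26.9 kcal/mol reaction energy in electronic energy between the minima at the two ends of the path at B3LYP/def2-SVP//B3LYP-D3(BJ)/def2-SVP in the gas phase.

The remaining level has another functional and another basis set, and the result is a barrier in electronic energy above the minimum at the reactant end of the path at ωB97M-V/def2-TZVP//B3LYP-D3(BJ)/def2-SVP in the gas phase that comes to 59.6 kcal/mol. Its energy balance is a -23.5 kcal/mol reaction energy in electronic energy between the minima at the two ends of the path at ωB97M-V/def2-TZVP//B3LYP-D3(BJ)/def2-SVP in the gas phase. Set against the geometry's own level, going from B3LYP-D3(BJ)/def2-SVP to ωB97M-V/def2-TZVP//B3LYP-D3(BJ)/def2-SVP, in electronic energy in the gas phase, raises the barrier, counted from the minimum at the reactant end of the path, by 6.0 kcal/mol.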